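How high is the barrier of this step, `CC[C:1](=[O:8])/[CH:6]=[C:2](/C)[O:9][C:4](=O)c1ccncc1>>CC/[C:1]([O:8][C:4](=O)c1ccncc1)=[CH:6]/[C:2](C)=[O:9]`, and what does its transition state look like?

To the forecaster, reactant and product looked like nearly the same compound, differing only in whether the ethyl or the methyl stood on the ketone carbon. Keep that first thought in mind while we read the drawing together. The step drawn here, read from left to right, is a 1,5-shift of an acyl group between the two oxygens of an enol ester of a 1,3-dicarbonyl compound.

Look at the left side. C4 is the carbonyl carbon of an acyl group that carries a pyridine ring, and it is bonded to O9. O9 stands on C2, which also bears a methyl group. C6 links C2 to C1, and C1 bears an ethyl group and the ketone oxygen O8. In the drawn step O8-C4 forms and O9-C4 breaks. In the same step C1-C6 rises to a double bond, C2-O9 rises to a double bond, O8-C1 drops to a single bond and C6-C2 drops to a single bond. So the acyl group ends on O8, with the ethyl group now on the enol carbon C1 and the methyl group on the ketone carbon C2.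

Now back to the forecaster. With no net driving force, the transition state should be central and symmetric in the two carbon-oxygen bonds at C4. The forecaster expected each of those bonds to be a stretched partial bond at the saddle point, the forming O8-C4 slightly longer than the breaking O9-C4. In the forecaster's view the pyridine ring would make C4 more electrophilic and the departing oxygen less willing to leave, and these two effects should roughly cancel. The forecaster reasoned that the attacking O8 was a conjugated carbonyl oxygen and that losing conjugation at the transition state should cost energy. That cost would decide the height of the barrier.

We can turn to the calculation now, and one convention comes first: the level is ωB97M-V/def2-TZVP//B3LYP-D3(BJ)/def2-SVP in the gas phase and the energies are given in electronic energy, unless something else is named; a barrier is counted from the minimum at the reactant end of the path. Take the two ends of the path to begin with: the step comes with a 0.4 kcal/mol reaction energy in electronic energy between the minima at the two ends of the path at ωB97M-V/def2-TZVP//B3LYP-D3(BJ)/def2-SVP in the gas phase. Then the climb itself. On the geometries optimised at B3LYP-D3(BJ)/def2-SVP, the saddle point's and those of the minima on both sides, the barrier in electronic energy above the minimum at the reactant end of the path in the gas phase comes to 14.5 kcal/mol at B3LYP-D3(BJ)/def2-SVP, 17.4 kcal/mol at M06-2X/6-31G(d), 16.1 kcal/mol at ωB97X-D/def2-SVP, 15.9 kcal/mol at ωB97X-D/def2-TZVP and 15.2 kcal/mol at ωB97M-V/def2-TZVP. For the height, the blind forecast of 29.0 kcal/mol for the barrier in electronic energy above the minimum at the reactant end of the path at ωB97M-V/def2-TZVP//B3LYP-D3(BJ)/def2-SVP in the gas phase was 13.8 kcal/mol too high.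

Next, go to the saddle point and the breaking bond. The path opens with an O9-C4 distance of 1.37 Å at the reactant end of the path and arrives at an O9-C4 distance of 1.69 Å at the transition state. The forecast of 1.92 Å for O9-C4 was 0.23 Å too long. For the forming bond, the path ends on an O8-C4 distance of 1.38 Å at the product end of the path, and the saddle point has an O8-C4 distance of 1.70 Å at the transition state. The forecast of 1.98 Å for O8-C4 was 0.28 Å too long.

The charges are IAO charges and the bond orders are of Wiberg's kind, in the IAO basis, at B3LYP-D3(BJ)/def2-SVP. With that settled, we can go through the atoms around C4 one at a time. The reactant end has O8 with a charge of -0.43 e at the reactant end of the path, and the saddle point has O8 with a charge of -0.37 e at the transition state. On the other side, the reactant end has O9 with a charge of -0.33 e at the reactant end of the path, and the saddle point has O9 with a charge of -0.37 e at the transition state. The carbon between them starts as C4 with a charge of 0.53 e at the reactant end of the path and stands at the saddle point as C4 with a charge of 0.53 e at the transition state.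

Then the bonds of the chain. The saddle point shows a bond order of 1.36 for C1-C6 and a bond order of 1.36 for C6-C2. The two bonds to oxygen in the chain show a bond order of 1.38 for C2-O9 and a bond order of 1.38 for O8-C1. At C4 itself the saddle point shows a bond order of 0.51 for O8-C4 and a bond order of 0.52 for O9-C4.

How do these bonds move along the way? The path has a single stage, and along the path O8-C4 and O9-C4 change together. How far has each come at the top? O8-C4 has covered 51% of the way to its product bond order at the transition state, and O9-C4 has covered 48% of the way to its product bond order. The two forming and breaking bonds have made 50% of their change in bond order on average. As for the look of the saddle point, the blind forecast that the transition state would be central holds: the saddle point is central.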